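A: Both reactants are a five-membered carbon ring with two ring double bonds and a silyl group on the one saturated ring carbon. In both reactions that silyl group moves to the neighbouring ring carbon: `C[C:9]1=[CH:4][CH:3]=[CH:6][C@@H:2]1[SiH3:7]>>C[C@@:9]1([SiH3:7])[CH:4]=[CH:3][CH:6]=[CH:2]1`

B: Which bonds change?

A: Si7-C9 forms and Si7-C2 breaks, in the same step. C2-C6 and C4-C3 each rise to a double bond; C9-C4 and C3-C6 each drop to a single bond.

B: And the one difference?

A: The group on C9. The methyl member carries a methyl group there, `C[C:9]1=[CH:4][CH:3]=[CH:6][C@@H:2]1[SiH3:7]`, and the methoxy member a methoxy group, `CO[C:9]1=[CH:4][CH:3]=[CH:6][C@@H:2]1[SiH3:7]`. C9 is the atom that gains the bond to silicon, and it is joined directly to C2, the atom that loses it. The group sits right on a reacting atom, attached through carbon in one member and through oxygen in the other.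

B: Then the questions are plain. How high is each barrier? Does the group on C9 alter how far Si7-C9 has come at the transition state, and how far Si7-C2 has come? Where does each step end?

A: Start with the barrier. Throughout, the level is ωB97M-V/def2-TZVP//B3LYP-D3(BJ)/def2-SVP in the gas phase and the energies are given in electronic energy, unless something else is named; a barrier is counted from the reactant at its lowest located minimum. For this pair, from the methoxy member to the methyl member the barrier in electronic energy above the reactant at its lowest located minimum at ωB97M-V/def2-TZVP//B3LYP-D3(BJ)/def2-SVP in the gas phase goes down by 5.7 kcal/mol, from 19.3 kcal/mol to 13.6 kcal/mol.

B: Now each transition state. Take the new bond at the carbon carrying the group: how far has Si7-C9 come in each member?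

A: For the way a bond changes, the bond orders are of Wiberg's kind, in the IAO basis, at B3LYP-D3(BJ)/def2-SVP. The share of its change in bond order that Si7-C9 has made at the transition state of the methoxy member, 59%, is larger than that at the transition state of the methyl member, 52%.

B: And the bond that opens at the neighbouring carbon, Si7-C2?

A: The share of its change in bond order that Si7-C2 has made at the transition state of the methoxy member, 61%, is larger than that at the transition state of the methyl member, 50%.

B: Taking both bonds at once, what is the average, and how evenly do they change?

A: The mean share of their change in bond order that the two forming and breaking bonds have made at the transition state of the methoxy member, 60%, is larger than that at the transition state of the methyl member, 51%. As for evenness, the synchronicity at the transition state of the methoxy member, 0.99, and that at the transition state of the methyl member, 0.99, are about the same.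

B: Where does that put each transition state on the path?

A: In the calculation, the transition state of the methoxy member is late, and the transition state of the methyl member is central.

B: Where does each step end, relative to its reactant?

A: The reaction energy in electronic energy between the separate, relaxed molecules of the two sides at ωB97M-V/def2-TZVP//B3LYP-D3(BJ)/def2-SVP in the gas phase for the methyl member, 3.2 kcal/mol, is lower than that for the methoxy member, 14.1 kcal/mol.

B: And the barriers at the level that gave the geometries?

A: The barrier in electronic energy above the reactant at its lowest located minimum at B3LYP-D3(BJ)/def2-SVP in the gas phase for the methyl member, 15.3 kcal/mol, is lower than that for the methoxy member, 20.9 kcal/mol.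

B: How does the share of Si7-C2 at the transition state go with the barrier in this pair?

A: In this pair the lower barrier in electronic energy above the reactant at its lowest located minimum at ωB97M-V/def2-TZVP//B3LYP-D3(BJ)/def2-SVP in the gas phase goes with the smaller share of its change in bond order that Si7-C2 has made at the transition state.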